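A: Take the structures as drawn: `c1ccc([C:6]([O:7][CH2:1][CH:5]=[CH2:3])=[S:9])nc1>>c1ccc([C:6](=[O:7])[S:9][CH2:3][CH:5]=[CH2:1])nc1`. C6 carries a pyridine ring, at the ring carbon next to the nitrogen. C6 is also bonded to O7 and, by a double bond, to S9. O7 carries the allyl group through the methylene carbon C1, then comes C5, then the terminal carbon C3.

B: And on the right-hand side?

A: S9 carries the allyl chain through C3, and C6 keeps the ring. S9-C3 forms and O7-C1 breaks. C6-O7 rises to a double bond, S9-C6 drops to a single bond, C1-C5 rises to a double bond and C5-C3 drops to a single bond.

A: As drawn, from left to right, this step is a concerted [3,3] rearrangement of an O-allylic thiono compound to the S-allylic thiolo compound.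

B: What shape does the saddle point take?

A: In the optimised structure the six reacting atoms, S9, C6, O7, C1, C5 and C3, form a ring, and its shape is a boat.

B: Then the open questions. How high is that saddle point? From which starting point is it counted? What do other levels make of the same geometries? What does a continuum medium do? Where does the step end?

A: Unless something else is named, an energy here is an electronic energy at ωB97M-V/def2-TZVP on geometries from B3LYP-D3(BJ)/def2-SVP in the gas phase, and a barrier is counted from the reactant at its lowest located minimum. The step then faces a 33.6 kcal/mol barrier in electronic energy above the reactant at its lowest located minimum at ωB97M-V/def2-TZVP//B3LYP-D3(BJ)/def2-SVP in the gas phase.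

B: This is one molecule, with one partner. Does the path start from that same lowest minimum?

A: The path has a starting point of its own, and from there the same saddle point carries a 32.1 kcal/mol barrier in electronic energy above the minimum at the reactant end of the path at ωB97M-V/def2-TZVP//B3LYP-D3(BJ)/def2-SVP in the gas phase.

B: Now keep the geometries and change the level.

A: The barrier in electronic energy above the reactant at its lowest located minimum in the gas phase, always with the saddle point and the minima on both sides as optimised at B3LYP-D3(BJ)/def2-SVP, comes to 29.3 kcal/mol at B3LYP-D3(BJ)/def2-SVP, 27.5 kcal/mol at B3LYP-D3(BJ)/6-31G(d), 26.8 kcal/mol at B3LYP-D3(BJ)/def2-TZVP, 35.5 kcal/mol at M06-2X/6-31G(d) and 33.6 kcal/mol at ωB97M-V/def2-TZVP.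

B: How does each shift look against the level of the geometries?

A: Taking them in turn, in electronic energy in the gas phase, the change from B3LYP-D3(BJ)/def2-SVP to B3LYP-D3(BJ)/6-31G(d)//B3LYP-D3(BJ)/def2-SVP lowers the barrier, counted from the reactant at its lowest located minimum, by 1.8 kcal/mol. Next, in electronic energy in the gas phase, the change from B3LYP-D3(BJ)/def2-SVP to B3LYP-D3(BJ)/def2-TZVP//B3LYP-D3(BJ)/def2-SVP lowers the barrier, counted from the reactant at its lowest located minimum, by 2.5 kcal/mol. And in electronic energy in the gas phase, the change from B3LYP-D3(BJ)/def2-SVP to M06-2X/6-31G(d)//B3LYP-D3(BJ)/def2-SVP raises the barrier, counted from the reactant at its lowest located minimum, by 6.2 kcal/mol.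

B: And with a continuum medium around the molecule?

A: In the calculation, going from the gas phase to a conductor-like polarizable continuum model of acetonitrile at B3LYP-D3(BJ)/def2-SVP, in electronic energy, lowers the barrier, counted from the reactant at its lowest located minimum, by 2.0 kcal/mol. With the second model of that medium, going from the gas phase to the SMD (solvation model based on density) continuum model of acetonitrile at B3LYP-D3(BJ)/def2-SVP, in electronic energy, lowers the barrier, counted from the reactant at its lowest located minimum, by 2.0 kcal/mol. In the other medium, going from the gas phase to a conductor-like polarizable continuum model of toluene at B3LYP-D3(BJ)/def2-SVP, in electronic energy, lowers the barrier, counted from the reactant at its lowest located minimum, by 1.1 kcal/mol.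

B: Where does the step lead?

A: The step ends with a reaction energy in electronic energy between the minima at the two ends of the path at ωB97M-V/def2-TZVP//B3LYP-D3(BJ)/def2-SVP in the gas phase that comes to -11.0 kcal/mol. The path shows a reaction energy in electronic energy between the minima at the two ends of the path at B3LYP-D3(BJ)/def2-SVP in the gas phase that comes to -9.4 kcal/mol.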